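`COC(=O)[C@H:2]1[CH2:1][C:7](=O)[O:6]1>>COC(=O)[CH:2]=[CH2:1].O=[C:7]=[O:6]`

`O=[C:7]1[CH2:1][C@H:2](c2ccc(Br)cc2)[O:6]1>>O=[C:7]=[O:6].Brc1ccc([CH:2]=[CH2:1])cc1`

Read from left to right, both reactions drawn here are of one class: each is a loss of carbon dioxide from a beta-lactone ([2+2] cycloreversion to an alkene).

The single change between the two structures lies on C2: the methoxycarbonyl member carries a methyl ester group there, joined through its carbonyl carbon, and the 4-bromophenyl member carries a benzene ring with bromine para to the point of attachment. Each reactant is a beta-lactone, a four-membered ring of three carbon atoms and one oxygen atom. In both members the ring runs from the methylene carbon C1 to the carbonyl carbon C7, on to the ring oxygen O6, then to C2, which bears one hydrogen and closes the ring at C1. C7 bears the exocyclic carbonyl oxygen. In both reactions the bonds C1-C7 and C2-O6 break in the same step. C1-C2 rises to a double bond, and O6-C7 rises to a double bond. The changed group sits directly on C2, an atom that loses its bond to O6. C7 and O6, with the exocyclic oxygen, leave as carbon dioxide. The other product holds C1 and C2 as an alkene: methyl acrylate from the methoxycarbonyl member, para-bromostyrene from the 4-bromophenyl member.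

The barriers are given in electronic energy, in the gas phase; two barriers that lie 1.0 kcal/mol or less apart count as too close to call; both levels use one set of geometries, optimised at B3LYP-D3(BJ)/def2-SVP; the zero of both barriers is the reactant at its lowest located minimum.

The methoxycarbonyl member comes to a barrier of 39.0 kcal/mol at B3LYP-D3(BJ)/def2-SVP, the 4-bromophenyl member to one of 32.0 kcal/mol, a gap of 7.0 kcal/mol with the 4-bromophenyl member as the lower.

The methoxycarbonyl member's barrier stands at 44.8 kcal/mol and the 4-bromophenyl member's at 39.2 kcal/mol at ωB97M-V/def2-TZVP; the 4-bromophenyl member's is the lower by 5.6 kcal/mol.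

From B3LYP-D3(BJ)/def2-SVP to ωB97M-V/def2-TZVP the methoxycarbonyl member's barrier moves by +5.8 kcal/mol and the 4-bromophenyl member's by +7.2 kcal/mol: the gap (the 4-bromophenyl member's barrier less the methoxycarbonyl member's) goes from -7.0 kcal/mol to -5.6 kcal/mol and so moves by 1.4 kcal/mol.

Across 196 counted pairs of 106 reactions in this class, a barrier's move has a median size of 6.1 kcal/mol, a gap's move one of 0.8 kcal/mol, and eight of ten gaps move by no more than 2.0 kcal/mol; counted over the 151 pairs whose gap is called at B3LYP-D3(BJ)/def2-SVP: the same order at ωB97M-V/def2-TZVP in 119, the other order in 4, too close to call in 28; this pair is among those counted.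

Turning to a further pair of the class, the gap at ωB97M-V/def2-TZVP is usually found within 2.0 kcal/mol of the gap at B3LYP-D3(BJ)/def2-SVP; a single barrier is another matter: its median move, 6.1 kcal/mol, is at least twice the gap's, 0.8 kcal/mol; these numbers are on the change of level alone, not on how true either level is.

This pair's own move of the gap, 1.4 kcal/mol, lies within the 2.0 kcal/mol that covers eight cases of ten; the order of the two holds, with the 4-bromophenyl member the lower at B3LYP-D3(BJ)/def2-SVP as at ωB97M-V/def2-TZVP.

How often such an estimate holds was counted on some computed cases of the class; for further cases it may hold less often.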